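`O=[c:3]1[o:6][c:5](-c2ccc(-c3ccc(F)cc3)o2)[n:2][s:4]1`

What sits on the reacting atoms? The five-membered ring holds C3, O6, C5, N2 and S4. C3 carries the exocyclic oxygen as a carbonyl group, and C5 carries a furan ring, which bears a fluorophenyl group at its far end. N2 stands between C5 and S4.

The whole step, as drawn, is `O=[c:3]1[o:6][c:5](-c2ccc(-c3ccc(F)cc3)o2)[n:2][s:4]1>>O=[C:3]=[O:6].Fc1ccc(-c2ccc([C:5]#[N+:2][S-:4])o2)cc1`. C5-O6 and S4-C3 break. Carbon dioxide departs with C3, O6 and the exocyclic oxygen, while C5, N2 and S4 stay joined.

As drawn, from left to right, this step is a loss of carbon dioxide from a 1,3,4-oxathiazol-2-one to a nitrile sulfide.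

What should this cost? The forecaster pictured one transition state for both bonds. It reasoned that the cost lay in dismantling a stable ring before the strong carbon-oxygen double bonds of carbon dioxide had formed. The furan should ease this by conjugating with the developing carbon-nitrogen triple bond, and the fluorophenyl group should add a little more.

And the products? The forecaster judged the nitrile sulfide to be a high-energy dipole with a fragile nitrogen-sulfur bond. It thought the double bonds of carbon dioxide would roughly offset that cost. The forecaster expected the products to end above the reactant in electronic energy.

Before any figure can be trusted, what exactly is being counted? What follows is electronic energy at ωB97M-V/def2-TZVP on geometries from B3LYP-D3(BJ)/def2-SVP in the gas phase wherever nothing else is named, with each barrier counted from the reactant at its lowest located minimum.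

How high is the saddle point on that count? The calculation gives a barrier of 42.9 kcal/mol in electronic energy above the reactant at its lowest located minimum at ωB97M-V/def2-TZVP//B3LYP-D3(BJ)/def2-SVP in the gas phase. The blind forecast of 33.0 kcal/mol for the barrier in electronic energy above the reactant at its lowest located minimum at ωB97M-V/def2-TZVP//B3LYP-D3(BJ)/def2-SVP in the gas phase came out 9.9 kcal/mol too low.

Is the bare electronic figure enough? The next kind of energy brings a barrier of 40.7 kcal/mol in electronic energy with zero-point energy above the reactant at its lowest located minimum at ωB97M-V/def2-TZVP//B3LYP-D3(BJ)/def2-SVP in the gas phase. Enthalpy comes as a barrier of 41.3 kcal/mol in enthalpy above the reactant at its lowest located minimum at ωB97M-V/def2-TZVP//B3LYP-D3(BJ)/def2-SVP in the gas phase.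

The free energy of activation is the difference in free energy between the saddle point and the starting minimum. Its harmonic treatment yields a barrier of 39.1 kcal/mol in free energy (harmonic, 1 atm) above the reactant at its lowest located minimum at ωB97M-V/def2-TZVP//B3LYP-D3(BJ)/def2-SVP in the gas phase. What of the low modes? Their treatment after Grimme yields a barrier of 39.7 kcal/mol in free energy (low modes after Grimme, 1 atm) above the reactant at its lowest located minimum at ωB97M-V/def2-TZVP//B3LYP-D3(BJ)/def2-SVP in the gas phase. Does the standard state need checking too? The computed values are a barrier of 39.1 kcal/mol in free energy (harmonic, 1 M) above the reactant at its lowest located minimum at ωB97M-V/def2-TZVP//B3LYP-D3(BJ)/def2-SVP in the gas phase and a barrier of 39.7 kcal/mol in free energy (low modes after Grimme, 1 M) above the reactant at its lowest located minimum at ωB97M-V/def2-TZVP//B3LYP-D3(BJ)/def2-SVP in the gas phase.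

From where else might the count begin? The minimum at the reactant end of the path is a starting point of its own, with a barrier of 42.9 kcal/mol in electronic energy above the minimum at the reactant end of the path at ωB97M-V/def2-TZVP//B3LYP-D3(BJ)/def2-SVP in the gas phase.

Where does the step lead? The path has a reaction energy in electronic energy between the minima at the two ends of the path at ωB97M-V/def2-TZVP//B3LYP-D3(BJ)/def2-SVP in the gas phase that comes to 17.8 kcal/mol. The geometry level has a reaction energy in electronic energy between the minima at the two ends of the path at B3LYP-D3(BJ)/def2-SVP in the gas phase that comes to 7.7 kcal/mol. Full separation brings a reaction energy in electronic energy between the separate, relaxed molecules of the two sides at ωB97M-V/def2-TZVP//B3LYP-D3(BJ)/def2-SVP in the gas phase that comes to 21.9 kcal/mol. The blind forecast of 6.0 kcal/mol for the reaction energy in electronic energy between the separate, relaxed molecules of the two sides at ωB97M-V/def2-TZVP//B3LYP-D3(BJ)/def2-SVP in the gas phase came out 15.9 kcal/mol too low.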